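As drawn, one group other than hydrogen sits on the reacting atoms of `FC(F)(F)O[C:8]([O:2][CH2:7][CH:1]=[CH2:3])=[CH2:5]`: a trifluoromethoxy group on C8. Its oxygen is bonded directly to C8 and stands outside the reacting atoms, and its three fluorines are on the carbon beyond that oxygen. C8 carries two further partners, the methylene carbon C5, joined by a double bond, and O2. This makes C8 a carbon with two oxygens on it and a terminal methylene. O2 links C8 to an allyl unit, in which C7 is a methylene carbon, C1 a methine carbon and C3 a terminal methylene, with a double bond between C1 and C3. C5, C7 and C3 carry hydrogens alone, and C1 carries one hydrogen. The six atoms C5, C8, O2, C7, C1 and C3 thus form an open chain with a carbon-carbon double bond at each end.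

The step joins the two ends of that chain: C5-C3 forms and O2-C7 breaks. In the same step, C8-O2 rises to a double bond, C7-C1 rises to a double bond, C5-C8 drops to a single bond and C1-C3 drops to a single bond. At the transition state the reacting atoms form a ring of six atoms, in the shape of a chair. The product is `FC(F)(F)O[C:8](=[O:2])[CH2:5][CH2:3][CH:1]=[CH2:7]`, the trifluoromethyl ester of a five-carbon acid that ends in a terminal double bond. The trifluoromethoxy group stays on C8, which is now the carbonyl carbon, with O2 as its carbonyl oxygen. C5 and C3 are now adjacent methylene carbons in the chain, C1 is still a methine carbon, and C7 has become the terminal methylene.

43 reactions that we have computed ourselves make up a card of this reaction's class: each, as drawn, a Claisen-type [3,3]-sigmatropic rearrangement of an allyl vinyl or allyl aryl ether, sulfide or amine, each with a path that joins its two ends; all of them are computed here along the path that passes through a chair-shaped saddle point, and start from an allyl vinyl ether with at most one group, at position 2. At ωB97M-V/def2-TZVP//B3LYP-D3(BJ)/def2-SVP in the gas phase, all energies are electronic; a barrier counts from the minimum at the reactant end of the path. The card's barriers have a median of 26.8 kcal/mol; eight of ten lie between 22.2 kcal/mol and 31.2 kcal/mol. As an estimate for a member left out, the median of the others has a mean absolute error of 2.3 kcal/mol; for 60% of the members it lies within two kcal/mol. This reaction's own estimate, made without it, is 26.9 kcal/mol. Computed for this reaction itself, the barrier is 21.3 kcal/mol. Against the card's middle eight tenths this barrier lies under the span's lower end. The estimate is 5.6 kcal/mol too high; this miss is larger than the card's mean error, 2.3 kcal/mol. At the saddle point, for C5-C3 the card's middle eight tenths run from 2.31 Å to 2.45 Å, the card's estimate is 2.34 Å, the calculated length 2.48 Å; for O2-C7 the card's middle eight tenths run from 1.86 Å to 1.91 Å, the card's estimate is 1.88 Å, the calculated length 1.89 Å. By how far its bonds have changed, this is an early transition state.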